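Look at this reaction with me: `C[N-:7][N+:8]#[C:6]C(F)(F)F.CC[C:1]#[C:3]C>>CC[c:1]1[n:7](C)[n:8][c:6](C(F)(F)F)[c:3]1C`. As drawn, from left to right, this step is a 1,3-dipolar cycloaddition of a nitrile imine to an alkyne. Which bonds have to be made, and which broken? C6-C3 forms and N7-C1 forms: these are the two new bonds, each joining one reactant to the other. And broken? No pair of bonded atoms comes apart. C6-N8 and C3-C1 stand as triple bonds on the left and as ring bonds on the right. What are the two molecules you start from? One is a chain of N7, N8 and C6. N7 carries a methyl group and the formal negative charge, N8 carries the formal positive charge, and C6 carries a trifluoromethyl group. The other is an alkyne with an ethyl group on C1 and a methyl group on C3. What do you get on the right? You get one molecule with a five-membered ring of C1, N7, N8, C6 and C3, with its two nitrogens bonded to each other. N8 bears no substituent, and each of the other four ring atoms bears one. By reaction energy is meant the difference between the separate, relaxed molecules of the two sides; the comparison is of electronic energies in the gas phase; only the level of the energy changes: the geometries are those of B3LYP-D3(BJ)/def2-SVP. From B3LYP/def2-SVP to B3LYP-D3(BJ)/def2-SVP this step's reaction energy goes from -105.5 kcal/mol to -114.3 kcal/mol: the reaction energy shifts by -8.8 kcal/mol. Among the 384 steps counted for this class, the median shift is -7.7 kcal/mol and eight of ten fall between -9.7 kcal/mol and -5.3 kcal/mol; among those counted, this step lies inside that span. As to a further step of the class, the reaction energy at B3LYP-D3(BJ)/def2-SVP is estimated as the one at B3LYP/def2-SVP less 7.7 kcal/mol, with a margin of 2.4 kcal/mol, that span's farthest reach from its median; such a margin covers the move from one level to the other and says nothing of the error left at the second. Applied to this step, the rule turns -105.5 kcal/mol into -113.2 kcal/mol (less 7.7 kcal/mol), against -114.3 kcal/mol at B3LYP-D3(BJ)/def2-SVP; the difference, 1.1 kcal/mol, is inside the margin.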